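`O=[N+]([O-])c1cccc([C:9]2=[CH:3][CH:8]=[CH:1][CH2:10][S:7](=O)(=O)[CH2:6]2)c1>>O=[N+]([O-])c1cccc([C:9](/[CH:3]=[CH:8]\[CH:1]=[CH2:10])=[CH2:6])c1.O=[S:7]=O`

`CO[C:9]1=[CH:3][CH:8]=[CH:1][CH2:10][S:7](=O)(=O)[CH2:6]1>>CO[C:9](/[CH:3]=[CH:8]\[CH:1]=[CH2:10])=[CH2:6].O=[S:7]=O`

The pair shown is made of two reactions of a single class: from left to right as drawn, a cheletropic loss of sulfur dioxide from a 2,7-dihydrothiepine 1,1-dioxide to a hexa-1,3,5-triene whose middle double bond is cis along the chain each time.

The single change between the two structures stands on C9: the 3-nitrophenyl member carries a 3-nitrophenyl ring there, joined through a ring carbon, and the methoxy member carries a methoxy group, joined through its oxygen. The left-hand side of each reaction is one molecule with a seven-membered ring, of which one ring atom is a sulfur bearing two oxygens. Going round from sulfur, that ring runs S7, C6, C9, C3, C8, C1, C10, and it has its double bonds at C3-C9 and C1-C8. The right-hand side is two molecules: sulfur dioxide, which holds S7, and an open chain of six carbons running C6, C9, C3, C8, C1, C10. For both reactions the same bonds change. C10-S7 and C6-S7 break, and the ring is open. C3-C9 and C1-C8 drop to single bonds, while C10-C1, C8-C3 and C9-C6 rise to double bonds. The changed group therefore sits directly on an atom whose bonds change, on each side of the reaction. On the left-hand side, C9 is a ring atom next to C6, which is bonded to S7. On the right-hand side, C9 is an inner atom of the chain, with C6 as its methylene neighbour. In the 3-nitrophenyl member the nitro group stands further off, meta to the ring carbon joined to C9.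

Right-hand side less left-hand side, taken between the separate, relaxed molecules of the two sides: that is either member's reaction energy; reactants and products keep the structures optimised at B3LYP-D3(BJ)/def2-SVP, at whichever level their energy is computed; a difference of 1.0 kcal/mol or less is too close to call; above that, the lower reaction energy is the more negative or less positive one; gas phase and electronic energy are common to the four reaction energies.

At B3LYP-D3(BJ)/def2-SVP, 17.1 kcal/mol is computed as the reaction energy of the 3-nitrophenyl member, 12.8 kcal/mol as that of the methoxy member: a difference of 4.3 kcal/mol, and the methoxy member lies lower.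

Taken at ωB97M-V/def2-TZVP, the reaction energy is 23.3 kcal/mol in the 3-nitrophenyl member's case and 21.4 kcal/mol in the methoxy member's; the difference comes to 1.9 kcal/mol, and the lower value belongs to the methoxy member.

The difference, the methoxy member's reaction energy less the 3-nitrophenyl member's, is itself a reaction energy: that of a formal exchange, the methoxy member's reaction run forwards and the 3-nitrophenyl member's run backwards.

Putting ωB97M-V/def2-TZVP in place of B3LYP-D3(BJ)/def2-SVP shifts the 3-nitrophenyl member's reaction energy by +6.2 kcal/mol and the methoxy member's by +8.6 kcal/mol; the difference between the two changes by 2.4 kcal/mol, from -4.3 kcal/mol to -1.9 kcal/mol.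

For 128 pairs from 92 reactions of the class, one reaction energy shifts by 7.9 kcal/mol and a pair's difference by 0.5 kcal/mol (median sizes); in eight pairs out of ten the difference changes by 1.0 kcal/mol at most; 82 pairs can be ranked at B3LYP-D3(BJ)/def2-SVP, and at ωB97M-V/def2-TZVP the ranking is unchanged in 66, reversed in none and lost, as too close, in 16; this pair is part of that count.

If a further pair from the class is to be judged, take the difference at ωB97M-V/def2-TZVP to be its value at B3LYP-D3(BJ)/def2-SVP: within 1.0 kcal/mol of that value eight times out of ten; of the 82 ranked pairs the ranking survives in 66; the 0.5 kcal/mol of a difference compares with 7.9 kcal/mol for a reaction energy on its own: at least double; the counts compare one setting with the other and give no verdict on either level.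

This pair: a change of 2.4 kcal/mol in the difference, outside the 1.0 kcal/mol that covers eight pairs in ten; the methoxy member stays the lower member, at B3LYP-D3(BJ)/def2-SVP and at ωB97M-V/def2-TZVP.

How often such an estimate holds was counted on some computed cases of the class; for further cases it may hold less often.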